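How far apart do the barriers of the step `[H]/N=[C:2]1\[O:4]C[C:3](C)=[C:7]1C>>C[C:7]([C:3]1(C)C[O:4]1)=[C:2]=N` lie in two kinds of calculation, and what may be allowed for on a next step of its class?

In the reactant `[H]/N=[C:2]1\[O:4]C[C:3](C)=[C:7]1C`, C2 carries an imine group outside the ring, with its hydrogen on nitrogen, and is bonded to O4; C3 and C7 each carry a methyl group, and C3 is also bonded to a methylene carbon, itself bonded to O4. The class of this step gathers steps that start from one molecule, drawn from two public data sets and recomputed alike, in each of which, as here, a carbon-oxygen bond forms, a carbon-oxygen bond breaks, a carbon-carbon single bond becomes a double bond and a carbon-carbon double bond becomes a single bond. Membership goes by the changing bonds and by which of them share an atom, not by what else the molecule bears; the largest member has 10 non-hydrogen atoms.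

The reactant is a five-membered ring of four carbons and one oxygen, with C7 between C2 and C3 and a ring double bond joining C3 to C7. The C2-O4 bond breaks and the C3-O4 bond forms. The C7-C3 bond drops to a single bond, and the C2-C7 bond rises to a double bond. At the saddle point the reacting atoms C2, O4, C3 and C7 form a ring of four atoms. New in the product `C[C:7](=[C:2]=N)[C:3]1(C)C[O:4]1` is a three-membered oxirane ring of O4, C3 and the methylene carbon. C7 now bears a methyl group, a single bond to C3 and a double bond to C2, and C2 bears double bonds to C7 and to nitrogen, a ketenimine unit.

Both barriers are electronic energies in the gas phase, counted from the minimum at the reactant end of the path, on geometries from B3LYP-D3(BJ)/def2-SVP. -3.0 kcal/mol: by so much this step's barrier moves from M06-2X/def2-TZVP, 89.7 kcal/mol, to ωB97M-V/def2-TZVP, 86.7 kcal/mol. Its class, 302 steps computed alike, has a median of -3.6 kcal/mol for that change, with eight of ten from -4.7 kcal/mol to -2.9 kcal/mol: this step lies inside that span. For a next step of this class computed alike, add the class's median to its barrier at M06-2X/def2-TZVP and allow 1.1 kcal/mol either way for the barrier at ωB97M-V/def2-TZVP: it held in eight of ten or more of these steps. For this step the sum of 89.7 kcal/mol and the median is 86.1 kcal/mol; the barrier at ωB97M-V/def2-TZVP is 86.7 kcal/mol, 0.6 kcal/mol away, within the allowance; without the median the distance is 3.0 kcal/mol. This step is one of the 302 steps counted.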